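How far can the median of a class stand in for one of its members? The case taken up is the cleavage of `C[C:7]1(N)[NH:5][C:8](=O)[CH2:9]1` into `[H]/[N:5]=[C:7](/C)N` and `O=[C:8]=[CH2:9]`. The reactant as drawn is a ring of four atoms, N5, C7, C9 and C8, in which C7 bears a methyl group and an amino group, C8 bears the doubly bonded oxygen, and C9 is a methylene carbon. The two products hold N5 and C7 in one molecule and C8 and C9 in the other. Two ring bonds must therefore go: C7-C9 breaks, and N5-C8 breaks. The two ring bonds that remain are drawn single in the reactant and double in the products: C7-N5 rises to a double bond, and C9-C8 rises to a double bond. The reacting atoms form a ring of four atoms at the transition state.

By what is such a cleavage grouped with others, and over which reactions is the counting done? What makes these reactions one class: C7-C9 and N5-C8 break, and C9-C8 and C7-N5 change their bond order; one reactant molecule; the RGD1 data set, computed anew at B3LYP-D3(BJ)/def2-SVP. Nothing else is shared by rule. The numbers of the class are counted over the 40 reactions of this class from the RGD1 data set that we have computed anew, each with a path of our own that joins its two ends.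

An estimate from a median needs a convention for its energies: what follows is electronic energy at ωB97M-V/def2-TZVP on geometries from B3LYP-D3(BJ)/def2-SVP in the gas phase wherever nothing else is named, with each barrier counted from the minimum at the reactant end of the path. How close does the card come when it is tested on its own members? That test yields a mean absolute error of 11.5 kcal/mol for the card's own estimate of the barrier in electronic energy (the median of the other members), each member left out in turn. The anchor itself is a median barrier of the class of 51.0 kcal/mol in electronic energy above the minimum at the reactant end of the path, and beside it stands a median reaction energy of the class of 22.0 kcal/mol in electronic energy. What does this give for the present ring? Here the class card's estimate of 51.8 kcal/mol for the barrier in electronic energy above the minimum at the reactant end of the path at ωB97M-V/def2-TZVP//B3LYP-D3(BJ)/def2-SVP in the gas phase, made without this reaction, came out 5.8 kcal/mol too high. The path optimised for this reaction itself has a barrier of 46.0 kcal/mol in electronic energy above the minimum at the reactant end of the path at ωB97M-V/def2-TZVP//B3LYP-D3(BJ)/def2-SVP in the gas phase. From one end of that path to the other the calculation finds a reaction energy of 21.2 kcal/mol in electronic energy between the minima at the two ends of the path at ωB97M-V/def2-TZVP//B3LYP-D3(BJ)/def2-SVP in the gas phase.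

The same question can be put to the geometry of the saddle point. How long are the two breaking bonds there? For the carbon-carbon bond the card holds a median C7-C9 length of 1.87 Å at the transition states of the class, framed by a 10th-percentile C7-C9 length of 1.69 Å and a 90th-percentile C7-C9 length of 2.57 Å. For the nitrogen-carbon bond it holds a median N5-C8 length of 2.20 Å. Turned into estimates for this reaction, the class card's estimate of 1.85 Å for C7-C9 at the transition state, made without this reaction, came out 0.63 Å too short, and the class card's estimate of 2.26 Å for N5-C8 at the transition state, made without this reaction, came out 0.75 Å too long. The optimised saddle point of this reaction shows 2.48 Å for C7-C9 and 1.51 Å for N5-C8 at the transition state. Which of the two bonds has come further at that point, and where on the path does the point lie? A measure of progress is needed: by bond order is meant the Wiberg bond order in the IAO basis, at B3LYP-D3(BJ)/def2-SVP. On that measure, at the transition state, N5-C8 is less advanced than C7-C9, and the saddle point is central.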